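`CC(=O)[C:2]#[N+:3][O-:4].CC(=O)O[CH:9]=[CH2:6]`

Two bonds have to be made here, C2-C6 and O4-C9, and none is broken outright. The partners are `CC(=O)[C:2]#[N+:3][O-:4]`, whose C2, N3 and O4 stand in a row, and `[CH2:6]=[CH:9]OC(C)=O`, whose C6 is the methylene end of the double bond and whose C9 bears the acetoxy group. The labelled equation is `CC(=O)[C:2]#[N+:3][O-:4].CC(=O)O[CH:9]=[CH2:6]>>CC(=O)O[C@@H:9]1[O:4][N:3]=[C:2](C(C)=O)[CH2:6]1`. As drawn, C2-N3 drops to a double bond and C6-C9 drops to a single bond, and the product `CC(=O)O[C@H:9]1[CH2:6][C:2](C(C)=O)=[N:3][O:4]1` holds a ring of five atoms. At the saddle point the reacting atoms C2, N3, O4, C9 and C6 form a ring of five atoms as well. The saddle point and the minima on both sides were optimised at B3LYP-D3(BJ)/def2-SVP, and every other level named below is a single point on those structures.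

What has to be known before a barrier can be quoted? Its convention: energies are given in electronic energy at B3LYP-D3(BJ)/def2-SVP in the gas phase, unless something else is named, and a barrier is counted from the separated molecules. How high is the saddle point at the level that gave the structures? The calculation finds an 8.2 kcal/mol barrier in electronic energy above the separated molecules at B3LYP-D3(BJ)/def2-SVP in the gas phase.

What do the other levels make of the same structures? One level after another, the computed values are a 14.6 kcal/mol barrier in electronic energy above the separated molecules at B3LYP/6-31G(d)//B3LYP-D3(BJ)/def2-SVP in the gas phase and a 15.9 kcal/mol barrier in electronic energy above the separated molecules at B3LYP/def2-SVP//B3LYP-D3(BJ)/def2-SVP in the gas phase. With the other split-valence basis the result is a 6.9 kcal/mol barrier in electronic energy above the separated molecules at B3LYP-D3(BJ)/6-31G(d)//B3LYP-D3(BJ)/def2-SVP in the gas phase. The two triple-zeta single points yield an 11.6 kcal/mol barrier in electronic energy above the separated molecules at B3LYP-D3(BJ)/def2-TZVP//B3LYP-D3(BJ)/def2-SVP in the gas phase and an 11.7 kcal/mol barrier in electronic energy above the separated molecules at PBE0-D3(BJ)/def2-TZVP//B3LYP-D3(BJ)/def2-SVP in the gas phase.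

How much energy separates the two sides? At the geometry's own level there is a reaction energy in electronic energy between the separate, relaxed molecules of the two sides at B3LYP-D3(BJ)/def2-SVP in the gas phase that comes to -51.0 kcal/mol.

By how much does each level differ from the geometry's own? In the same order, set against B3LYP-D3(BJ)/def2-SVP, B3LYP/6-31G(d)//B3LYP-D3(BJ)/def2-SVP raises the barrier, counted from the separated molecules, by 6.4 kcal/mol, both in electronic energy in the gas phase. Set against B3LYP-D3(BJ)/def2-SVP, B3LYP/def2-SVP//B3LYP-D3(BJ)/def2-SVP raises the barrier, counted from the separated molecules, by 7.7 kcal/mol, both in electronic energy in the gas phase. Set against B3LYP-D3(BJ)/def2-SVP, B3LYP-D3(BJ)/6-31G(d)//B3LYP-D3(BJ)/def2-SVP lowers the barrier, counted from the separated molecules, by 1.3 kcal/mol, both in electronic energy in the gas phase. Set against B3LYP-D3(BJ)/def2-SVP, B3LYP-D3(BJ)/def2-TZVP//B3LYP-D3(BJ)/def2-SVP raises the barrier, counted from the separated molecules, by 3.4 kcal/mol, both in electronic energy in the gas phase. Set against B3LYP-D3(BJ)/def2-SVP, PBE0-D3(BJ)/def2-TZVP//B3LYP-D3(BJ)/def2-SVP raises the barrier, counted from the separated molecules, by 3.5 kcal/mol, both in electronic energy in the gas phase. Outside that comparison, for steps of this kind the more reliable ωB97M-V/def2-TZVP puts the reaction energy about 7 kcal/mol lower than B3LYP-D3(BJ)/def2-SVP does, which would make it about -58 kcal/mol for this step. ωB97M-V/def2-TZVP also gives this step a barrier of 13.5 kcal/mol, though it may overshoot there.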